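`COC(=O)c1cccc[c:4]1[O:3][C:2](SC)=[S:6]`

The ring carbon C4 bears O3, and the ring carbon next to it bears a methyl ester group, as the drawn reaction shows: `COC(=O)c1cccc[c:4]1[O:3][C:2](SC)=[S:6]>>COC(=O)c1cccc[c:4]1[S:6][C:2](SC)=[O:3]`. As drawn, from left to right, this step is a 1,3 shift of an aryl group from oxygen to sulfur in O-aryl thiono compounds. The ring is a benzene ring with these two substituents on neighbouring carbons, and its other four carbons each bear hydrogen. The ester carbon holds a carbonyl oxygen and a methoxy group. O3 links C4 to C2, a carbon with three partners: O3 by a single bond, S6 by a double bond, and the sulfur of a methylthio group by a single bond. Two sulfur atoms stand on C2; S6 is the doubly bonded one, with C2 as its single partner. C4, O3, C2 and S6 form an open chain of four atoms whose ends are C4 and S6. Reactant and product are neutral molecules with no formal charges. The bond changes lie along this chain. C4-S6 forms, joining the ends of the chain, and C4-O3 breaks. In the same step, C2-S6 drops to a single bond and O3-C2 rises to a double bond. New in the product are the sulfur on the ring at C4 and a carbonyl group at C2: S6 now bridges C4 and C2, and O3 is the carbonyl oxygen, bound to C2 alone. Gas phase, electronic energies, barriers from the reactant at its lowest located minimum; the geometries come from B3LYP-D3(BJ)/def2-SVP. At B3LYP-D3(BJ)/def2-SVP this step's barrier is 39.6 kcal/mol, at B3LYP-D3(BJ)/def2-TZVP 36.8 kcal/mol: a move by -2.8 kcal/mol. In its class 253 steps are computed alike, median move -2.3 kcal/mol; between -2.5 kcal/mol and -1.9 kcal/mol fall eight of ten moves: this step lies under the lower end of that span. For a next step of this class computed alike, add the class's median to its barrier at B3LYP-D3(BJ)/def2-SVP and allow 0.4 kcal/mol either way for the barrier at B3LYP-D3(BJ)/def2-TZVP: the sum lay that near in eight of ten or more of the steps counted. Before anything is added, this step's two barriers stand 2.8 kcal/mol apart; the median puts the sum at 37.3 kcal/mol, a distance of 0.5 kcal/mol: outside the allowance. This step is itself among the 253 steps counted.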